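How high is the barrier of the step `[O-][n+]1[c:7]([CH3:1])c([n+](c2cc(C)ccc12)[O-])C(=O)OCC.[O:8][N:9]1C(c2c(C1=O)cccc2)=O>>C(OCC)(c1[c:7]([CH2:1])[n+](c2c([n+]1[O-])cc(cc2)C)[O-])=O.c1cccc2C(=O)[N:9](C(c21)=O)[OH:8]`, and how long are H1-O8 and C1-H1 at its transition state?

The forecaster thought that the oxygen-centred radical would take a hydrogen from the methyl group on the ring. This is a hydrogen atom transfer to the phthalimide N-oxyl radical. The forecaster saw the drawings, the bonds that change, the method and what was asked, and no number.

The forecaster expected a small driving force. It reasoned that the oxygen-hydrogen bond formed in the product would be relatively weak for such a bond, and that it would be comparable in strength to a benzylic carbon-hydrogen bond. It thought that the radical at C1 would be delocalised into the heteroaromatic ring, and that the neighbouring nitrogen oxide group could add spin delocalisation onto its oxygen. The forecaster inferred that C1-H1 would be somewhat weakened. The forecaster concluded that the step would be close to thermoneutral.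

The forecaster thought that polar effects would pull the other way. It reasoned that the electrophilic oxyl radical would prefer an electron-rich hydrogen donor, while the ring with its ester group and two nitrogen oxide groups would be strongly electron-poor. That mismatch should remove the charge-transfer stabilisation of the transition state, so the barrier should be a little higher than for a simple alkylarene. The forecaster reasoned that the two partners would lose their attractive contact only in part at the transition state.

For the geometry, the forecaster reasoned that a step close to thermoneutral would place the hydrogen centrally in terms of bond order. It expected a slight lateness from the polar mismatch. C1-H1 should stretch at such a point, and H1-O8 should come out shorter in absolute terms because that bond is intrinsically shorter.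

Counting starts at the complex of the two partners, with gas-phase electronic energy. Structures and energies stem from the neural network potential OrbMol v2. The potential was trained to match ωB97M-V with def2-TZVPD. A small network taught on like steps at the potential's target DFT level adjusted the electronic energies and left the geometries unchanged.

The calculation finds a reaction energy that comes to 3.1 kcal/mol from start to end of the path, with the products still together as one complex. This step has a barrier of 25.4 kcal/mol. The blind forecast of 15.0 kcal/mol for the barrier was 10.4 kcal/mol too low. The barrier counts from a single arrangement and conformer of the partners, and a lower one may exist.

In the drawn structures the ring carbon C7 is bonded to the methyl carbon C1, and O8 is bonded to N9. The optimised structures show a C7-C1 length of 1.48 Å at the path's start, C7-C1 at 1.43 Å in the transition structure and C7-C1 at 1.35 Å at the path's product end. The oxyl side shows N9-O8 at 1.25 Å at the reactant end, N9-O8 at 1.32 Å in the transition state and N9-O8 at 1.36 Å at the product end.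

The breaking bond comes next, with C1-H1 at 1.09 Å at the reactant end of the path and C1-H1 at 1.30 Å at the saddle. The forecast of 1.31 Å for C1-H1 proved 0.01 Å too long.

At the oxygen, the forming bond has H1-O8 of length 0.97 Å at the path's end and H1-O8 at 1.26 Å in the transition structure. The forecast of 1.20 Å for H1-O8 proved 0.06 Å too short. Zero-point energy is missing from the electronic energies, and a hydrogen moves in this step.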